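The bonds to make and break in `C/[N:8]=[C:2](\C)[O:6][c:7]1ccccc1C1CC1>>C[N:8]([C:2](C)=[O:6])[c:7]1ccccc1C1CC1` are these: C7-N8 forms and C7-O6 breaks.

As drawn, from left to right, this step is a Chapman rearrangement.

What is the reactant? It is an open-chain aryl imidate, and it has no formal charge. C2 carries a methyl group, a single bond to O6 and a double bond to N8. N8 carries a methyl group of its own, and as drawn the two methyl groups stand on the same side of that double bond. O6 links C2 to C7, a carbon of a benzene ring.

What sits at the reacting atoms beyond that? C7 bears O6 and has two ring neighbours. One of those neighbours carries a cyclopropyl group, a ring of three carbons, and the other four ring carbons each bear a hydrogen. No bond of the cyclopropyl group stands among the bonds that change, and the benzene ring stays whole.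

How are the reacting atoms connected? O6, C2 and N8 form a chain of three atoms, and that chain stays in one piece. C7 is bonded at one end of the chain in the reactant and at the other end in the product. Nothing is added or lost, so the two structures are isomers.

What happens inside the chain? O6-C2 rises to a double bond and C2-N8 drops to a single bond.

What is new in the product? It is a tertiary amide, also without formal charge: O6 is now a carbonyl oxygen on C2, and N8 bears three carbon groups, namely its methyl group, C2 and the aryl carbon C7.

Both barriers count from the reactant at its lowest located minimum, at B3LYP-D3(BJ)/def2-SVP in the gas phase, with geometries and harmonic frequencies of that level; in this class one molecule passes through the saddle point.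

Zero-point energy is what a molecule's vibrations keep at absolute zero; a barrier takes in its change from starting point to saddle point.

In electronic energy 41.3 kcal/mol, with zero-point energy 39.7 kcal/mol: this reaction's correction comes to -1.6 kcal/mol.

In the 127 reactions counted for this class the median correction is -1.7 kcal/mol, four in five from -1.9 kcal/mol to -1.4 kcal/mol.

What to try on a further reaction of the class: take off 1.7 kcal/mol, allow a margin of 0.3 kcal/mol; at least four cases in five stayed inside that.

41.3 kcal/mol less 1.7 kcal/mol leaves 39.6 kcal/mol; computed: 39.7 kcal/mol; the gap, 0.1 kcal/mol, lies inside the margin.

How often such an estimate holds was counted on some computed cases of the class; for further cases it may hold less often.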